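The forecaster thought first of a shift of a saturated carbon across a three-atom unit. In `C[CH:9](N)[NH:1][CH:8]=[O:7]` the carbon C9 carries a methyl group, an amino group and the formamide nitrogen N1. In `[H]/[N:1]=[CH:8]/[O:7][CH:9](C)N` the same carbon is attached to the oxygen O7. C9-N1 breaks and C9-O7 forms. In the drawn structures N1-C8 rises to a double bond and C8-O7 drops to a single bond. The reacting atoms N1, C8, O7 and C9 close a ring of four atoms at the transition state.

The forecaster reasoned that such a shift of a saturated carbon through a four-membered ring should be intrinsically costly. It reasoned that the amino group on C9 could donate toward the migrating carbon and that both partial bonds would therefore be stretched. The methyl group was expected to help in the same sense, though to a smaller degree. The forecaster held that these substituents would bring the cost down but could make it no cheap process. The forecaster judged that the product would be less stable than the starting amide. Because the step should then cost energy overall, the forecaster expected a transition state close to the product side. The bond to N1 would be well stretched in that case, and the bond to O7 was expected to be the shorter of the two.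

The geometry of the saddle point comes next. The calculation gives lengths of 2.45 Å for C9-O7 and 2.52 Å for C9-N1 at the transition state. For reference, the calculation gives C9-N1 measuring 1.49 Å at the reactant end of the path, and the new bond ends as C9-O7 measuring 1.48 Å at the product end of the path. The saddle point has a single imaginary frequency of 361i cm-1.

How far has each bond changed at this point? A convention is needed here: by bond order is meant the Wiberg bond order in the IAO basis, by charge the IAO charge, at B3LYP-D3(BJ)/def2-SVP. The calculation finds C9-N1 with a bond order of 0.18 at the transition state and C9-O7 with a bond order of 0.14. On the scale of progress, C9-N1 has made 82% of its change in bond order, while C9-O7 has made 16% of its change in bond order. Across both bonds, the two forming and breaking bonds have made 49% of their change in bond order on average. The backbone of the formamide unit shows N1-C8 with a bond order of 1.58 and C8-O7 with a bond order of 1.45. The charges describe the migrating carbon and its two partners. The calculation gives C9 with a charge of 0.11 e at the reactant end of the path and C9 with a charge of 0.18 e at the transition state. For the nitrogen it gives N1 with a charge of -0.35 e at the reactant end of the path and N1 with a charge of -0.63 e at the transition state. As for the course of the reaction, the path runs in one stage, and along the path C9-N1 changes before C9-O7.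

The energies remain. A convention applies to them: what follows is electronic energy at ωB97M-V/def2-TZVP on geometries from B3LYP-D3(BJ)/def2-SVP in the gas phase wherever nothing else is named, with each barrier counted from the minimum at the reactant end of the path. The calculation gives a barrier of 48.5 kcal/mol in electronic energy above the minimum at the reactant end of the path at ωB97M-V/def2-TZVP//B3LYP-D3(BJ)/def2-SVP in the gas phase. For the balance between the two minima it gives a reaction energy of 10.5 kcal/mol in electronic energy between the minima at the two ends of the path at ωB97M-V/def2-TZVP//B3LYP-D3(BJ)/def2-SVP in the gas phase.

The verdicts can now be taken item by item. On the height of the climb, the blind forecast of 42.0 kcal/mol for the barrier in electronic energy above the minimum at the reactant end of the path at ωB97M-V/def2-TZVP//B3LYP-D3(BJ)/def2-SVP in the gas phase came out 6.5 kcal/mol too low. On the forming bond, the blind forecast of 2.05 Å for C9-O7 at the transition state came out 0.40 Å too short. On the breaking bond, the forecast of 2.15 Å for C9-N1 came out 0.37 Å too short. On the place of the saddle point along the path, the blind forecast that the transition state would be late does not hold: this is a central transition state.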